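How high is the barrier to turning each of these molecules about the bond that joins its ring pair? The answer begins with the drawings. The first is `C[CH2:1][c:8]1ccc[cH:9][c:4]1-[c:6]1[cH:3]c2nc(N)nc(N)c2c[c:5]1[CH3:10]`, molecule A, and the second is `C[CH2:11][n:14]1nc(-c2cccc3ccccc23)[cH:12][c:13]1-[c:16]1[n:15](C)cn[cH:18]1`, molecule B. Each shows the passage of two linked aromatic rings through one plane. In each drawing an ethyl group sits on one ring of the axis and a methyl group sits on the other. The difference lies in the rings themselves. Molecule A joins a six-membered carbon ring, which carries the ethyl group, to the carbocyclic ring of a quinazoline with amino groups on its pyrimidine ring. Molecule B joins a pyrazole, which carries the ethyl group on nitrogen and a naphthyl group at its far side, to an imidazole with a methyl group on nitrogen; both of these rings are five-membered. Every atom flanking the axis of molecule A is carbon, whereas each ring of molecule B has nitrogen at one flank. Energies and coordinates were computed with the neural network potential OrbMol v2. To read the motion, hold one ring still, carry the other round the axis, and pair the flanking atoms across it.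

Take molecule A first. Next to the axis of molecule A, C8 bears a methylene carbon, C9 bears a hydrogen, C5 bears a methyl group and C3 bears a hydrogen. At the transition state C8 of molecule A faces C3 and C9 faces C5. The twist about C4-C6 of molecule A moves from about 85° through 1° at the saddle to about 75°, and at the transition state the torsion C8-C4-C6-C5 of molecule A comes to 179°. In the labels, H1 sits on the methylene carbon at C8, H3 on C3, H9 on C9, and H10 on the methyl carbon at C5. On the edge where C8 of molecule A faces C3, the closest contact at the saddle point is H1···H3 at 1.71 Å, and on the edge where C9 of molecule A faces C5, the closest contact at the transition state is H9···H10 at 1.89 Å.

Molecule B is read in the same way. Around C13-C16 of molecule B, N15 bears a methyl group, C18 bears a hydrogen, N14 bears a methylene carbon and C12 bears a hydrogen. In the flat form of molecule B N14 lines up with C18, and C12 with N15. The angle between the two ring planes of molecule B goes from about 50° in the form it leaves to 3° in the transition structure and to about 65° in the form it reaches. Here H11 sits on the methylene carbon at N14, and H18 sits on C18. On the edge where N14 of molecule B faces C18, the closest contact at the transition state is H11···H18 at 2.00 Å.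

Energies come next. Values are gas-phase electronic energy, measured from the first minimum. The calculation returns a barrier of 20.2 kcal/mol for molecule A and a climb of 2.7 kcal/mol to the saddle point for molecule B. Each barrier comes from one starting conformer only. End minus start of molecule A is 0.3 kcal/mol, too little to call one the lower, and the end minus the start of molecule B comes to 0.2 kcal/mol, and the two count as level. One saddle point was located in each molecule, and others may exist. C4-C6 of molecule A goes from 1.49 Å in the form it leaves to 1.52 Å in the transition structure and to 1.49 Å in the form it reaches, and the angle C9-C4-C6 of molecule A stays at 119° throughout. The potential mimics ωB97M-V/def2-TZVPD. Returning to the opening question, the two climbs can now be set side by side. Molecule A has the higher barrier, 17.5 kcal/mol above that of molecule B. The comparison sets a six-membered ring pair against a five-membered ring pair. These are different molecules, so a gap in barrier need not come from the axis alone.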